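How high is the barrier of this step, and which of its several numbers should I call the barrier?

Let us walk patiently from the drawing to the energies, starting with the reaction itself: `CC(=O)[N:5]=[S@:7](c1ccccc1)[CH2:6][C:9](Cl)=[CH2:4]>>CC(=O)[N:5]([CH2:4][C:9](Cl)=[CH2:6])[S:7]c1ccccc1`. On the left, S7 carries a phenyl ring, the nitrogen N5 and the methylene carbon C6. N5 bears an acetyl group. C6 is joined to C9, which carries a chlorine and the terminal methylene carbon C4. Comparing the two sides, C4-N5 forms and C6-S7 breaks, while C9-C6 rises to a double bond and C4-C9 and N5-S7 each drop to a single bond.

The step drawn here, read from left to right, is a [2,3] rearrangement of an allyl sulfilimine to an N-allyl sulfenamide.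

Before any calculation, the forecaster pictured a compact and well-organised transition state. It reasoned that the chlorine on C9 should help N5 attack C4. The forecaster expected the barrier of an easily occurring rearrangement. The forecaster reasoned that a weak ylide bond is traded for a strong carbon-nitrogen bond, so the step should run clearly downhill. The forecaster thought that the acetyl group on N5 would trim this release a little.

Now let us put energies on the step. The level is ωB97M-V/def2-TZVP//B3LYP-D3(BJ)/def2-SVP in the gas phase, the energies are given in electronic energy and a barrier is counted from the reactant at its lowest located minimum, unless something else is named. For the bare electronic energy, the calculation gives a barrier of 21.6 kcal/mol at ωB97M-V/def2-TZVP//B3LYP-D3(BJ)/def2-SVP in the gas phase, in electronic energy, above the reactant at its lowest located minimum. The blind forecast of 19.0 kcal/mol for the barrier in electronic energy above the reactant at its lowest located minimum at ωB97M-V/def2-TZVP//B3LYP-D3(BJ)/def2-SVP in the gas phase was 2.6 kcal/mol too low.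

Your second question needs a walk along the kinds of energy, all for one and the same saddle point. The first stop is a barrier of 20.7 kcal/mol at ωB97M-V/def2-TZVP//B3LYP-D3(BJ)/def2-SVP in the gas phase, in electronic energy with zero-point energy, above the reactant at its lowest located minimum. The second stop is a barrier of 20.4 kcal/mol at ωB97M-V/def2-TZVP//B3LYP-D3(BJ)/def2-SVP in the gas phase, in enthalpy, above the reactant at its lowest located minimum. Thermal free energy then brings a barrier of 21.3 kcal/mol at ωB97M-V/def2-TZVP//B3LYP-D3(BJ)/def2-SVP in the gas phase, in free energy (harmonic, 1 atm), above the reactant at its lowest located minimum. A separate handling of the soft vibrations brings a barrier of 21.1 kcal/mol at ωB97M-V/def2-TZVP//B3LYP-D3(BJ)/def2-SVP in the gas phase, in free energy (low modes after Grimme, 1 atm), above the reactant at its lowest located minimum.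

A standard state is the reference pressure or concentration at which a species counts in a free energy, and for a dissolved species that reference is a concentration. On that footing the step shows a barrier of 21.3 kcal/mol at ωB97M-V/def2-TZVP//B3LYP-D3(BJ)/def2-SVP in the gas phase, in free energy (harmonic, 1 M), above the reactant at its lowest located minimum. Its counterpart with the soft vibrations handled separately is a barrier of 21.1 kcal/mol at ωB97M-V/def2-TZVP//B3LYP-D3(BJ)/def2-SVP in the gas phase, in free energy (low modes after Grimme, 1 M), above the reactant at its lowest located minimum.

Last, let us see where the step leads. The path closes with a -27.5 kcal/mol reaction energy at B3LYP-D3(BJ)/def2-SVP in the gas phase, in electronic energy, between the minima at the two ends of the path. The same path carries a -20.7 kcal/mol reaction energy at ωB97M-V/def2-TZVP//B3LYP-D3(BJ)/def2-SVP in the gas phase, in electronic energy, between the minima at the two ends of the path. The reaction has a -24.1 kcal/mol reaction energy at ωB97M-V/def2-TZVP//B3LYP-D3(BJ)/def2-SVP in the gas phase, in electronic energy, between the reactant and the product, each at its lowest located minimum. The blind forecast of -20.0 kcal/mol for the reaction energy in electronic energy between the reactant and the product, each at its lowest located minimum at ωB97M-V/def2-TZVP//B3LYP-D3(BJ)/def2-SVP in the gas phase was 4.1 kcal/mol too high.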